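`C/[C:5]([CH:11]=[CH2:2])=[CH:1]/[CH:7]=[CH:6]\[CH3:9]>>C[C:5](=[CH:11]/[CH3:2])/[CH:1]=[CH:7]\[CH:6]=[CH2:9]`

`CC/[C:5]([CH:11]=[CH2:2])=[CH:1]/[CH:7]=[CH:6]\[CH3:9]>>CC[C:5](=[CH:11]/[CH3:2])/[CH:1]=[CH:7]\[CH:6]=[CH2:9]`

The two reactions drawn here belong to one class: read from left to right, each is a [1,7]-sigmatropic hydrogen shift.

Common to the methyl member and the ethyl member is an open chain of seven carbons running C2, C11, C5, C1, C7, C6, C9, with double bonds C11-C2, C1-C5 and C6-C7 and with C9 as its saturated end. In each reaction H9 shifts from one end of the chain to the other: H9-C9 breaks and H9-C2 forms. In the same step C9-C6, C7-C1 and C5-C11 each rises to a double bond, and C6-C7, C1-C5 and C11-C2 each drops to a single bond. The one group that is changed sits on C5: a methyl group in the methyl member, an ethyl group in the ethyl member. C5 neither gains nor loses a bond to hydrogen; C11 stands between it and C2, and three chain atoms stand between it and C9. Each product is a triene with C2 as the saturated end and the group still on C5, now double-bonded to C11.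

Either member's barrier starts from the reactant at its lowest located minimum; the numbers compared are barriers at B3LYP-D3(BJ)/def2-SVP in the gas phase; no lower barrier is named where the two lie within 1.0 kcal/mol; the geometries come from B3LYP-D3(BJ)/def2-SVP for both kinds of energy, the harmonic frequencies from the same level; the zero-point-corrected energy is the electronic energy plus the zero-point energy of the harmonic vibrations.

The methyl member comes to a barrier of 24.3 kcal/mol in electronic energy, the ethyl member to one of 22.9 kcal/mol; between the two lies a gap of 1.4 kcal/mol, the ethyl member being the lower.

In the zero-point-corrected energy the barrier is 21.7 kcal/mol for the methyl member and 20.4 kcal/mol for the ethyl member; between the two lies a gap of 1.3 kcal/mol, the ethyl member being the lower.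

With the change of the kind of energy the methyl member's barrier moves by -2.6 kcal/mol and the ethyl member's by -2.5 kcal/mol; taken as the ethyl member's barrier less the methyl member's, the gap is -1.4 kcal/mol in electronic energy and -1.3 kcal/mol in the zero-point-corrected energy, a move of 0.1 kcal/mol.

Over 165 counted pairs, made of 68 reactions of this class, a gap moves by 0.1 kcal/mol in the median where a barrier moves by 2.6 kcal/mol (sizes alone), and by 0.2 kcal/mol or less in eight pairs of ten; where the gap is called in electronic energy, in 103 pairs, the order holds in the zero-point-corrected energy in 98, turns in none and is too close to call in 5; this pair is among those counted.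

As for a further pair of this class, the gap in the zero-point-corrected energy is estimated as the gap in electronic energy, plus or minus 0.2 kcal/mol in eight cases of ten; the barriers themselves move at least twice as far: 2.6 kcal/mol in the median against 0.1 kcal/mol; the 0.2 kcal/mol comes from the spread of the gaps' moves and says nothing of the error of the harmonic treatment.

The gap of this pair moves by 0.1 kcal/mol, which lies within the 0.2 kcal/mol that covers eight cases of ten; the order of the two holds, with the ethyl member the lower in electronic energy as in the zero-point-corrected energy.

How often such an estimate holds was counted on some computed cases of the class; for further cases it may hold less often.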